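`c1ccc([C:8](=[CH:3]/[CH:6]=[CH2:1])/[CH:7]=[CH:4]\[CH3:10])cc1`

The bond to be made is H10-C1 and the bond to be broken is H10-C10 in the reaction `c1ccc([C:8](=[CH:3]/[CH:6]=[CH2:1])/[CH:7]=[CH:4]\[CH3:10])cc1>>c1ccc([C:8](/[CH:3]=[CH:6]\[CH3:1])=[CH:7]/[CH:4]=[CH2:10])cc1`. As drawn, from left to right, this step is a [1,7]-sigmatropic hydrogen shift. In the reactant, the carbons C1, C6, C3, C8, C7, C4 and C10 form an open chain of seven atoms. C1 is a terminal methylene carbon with two hydrogens, and C10 is a methyl carbon with three hydrogens, H10 among them. The double bonds C6-C1, C8-C3 and C4-C7 alternate with the single bonds C3-C6 and C7-C8, so the chain is a conjugated triene, with C10-C4 as the single bond to its methyl group. The sole substituent on the chain is a phenyl group at C8, the middle carbon, which bears no hydrogen; C6, C3, C7 and C4 each bear one hydrogen. As drawn, C6 and C7 stand cis across C8-C3, and C8 and C10 stand cis across C4-C7. H10 passes from C10 to C1, the two ends of the chain, and no carbon-carbon bond forms or breaks. The double bonds shift by one position along the chain: C10-C4, C7-C8 and C3-C6 each rise to a double bond, and C4-C7, C8-C3 and C6-C1 each drop to a single bond. The product has a new terminal methylene group at C10 and a new methyl group at C1, which now bears the former H10. Written without labels, the product is the reactant's own structure, with C1 and C10 having exchanged roles. Counted from the reactant at its lowest located minimum: electronic energies, gas phase, geometries from B3LYP-D3(BJ)/def2-SVP throughout. 20.8 kcal/mol at B3LYP-D3(BJ)/def2-SVP, 27.2 kcal/mol at ωB97M-V/def2-TZVP: this step's barrier moves by +6.4 kcal/mol between the two. Over 151 steps of the class, computed alike, that change has a median of +6.5 kcal/mol; its middle eight tenths run from +5.7 kcal/mol to +7.3 kcal/mol: this step lies inside that span. The barrier at B3LYP-D3(BJ)/def2-SVP with the class's median added came within 0.8 kcal/mol of the barrier at ωB97M-V/def2-TZVP in eight of ten or more of these steps: allow for as much on a next step of the class. This step's own sum, 27.3 kcal/mol, misses its barrier at ωB97M-V/def2-TZVP by 0.1 kcal/mol: within the allowance.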